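`COC(=O)COC(=O)[N:8]=[S@@:1](C)[CH2:9][CH3:7]`

Which groups sit on the reacting atoms? In the left-hand molecule, sulfur S1 carries a methyl group, an ethyl group and N8. The ethyl group is joined to S1 through its methylene carbon C9, and its methyl end, C7, holds H7. Beyond hydrogen, C7 carries C9 alone, and C9 carries C7 and S1. N8, double-bonded to S1, also bears a carbonyl carbon, whose single-bonded oxygen leads through a methylene group to a methyl ester group. S1 is a stereocentre as drawn.

How is the whole step written? With labels on the reacting atoms, it is `COC(=O)COC(=O)[N:8]=[S@@:1](C)[CH2:9][CH3:7]>>[CH2:7]=[CH2:9].COC(=O)COC(=O)[NH:8][S:1]C`.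

As drawn, from left to right, this step is a syn elimination of a sulfilimine over five centres, the nitrogen taking the beta hydrogen, giving an alkene and a sulfenamide.

What stands on the right-hand side? One molecule is ethene, `[CH2:7]=[CH2:9]`, built from C7 and C9. The other, `COC(=O)COC(=O)[NH:8][S:1]C`, is the sulfenamide, in which S1 bears the methyl group and N8.

Which bonds are new, and which are gone? H7-N8 is a new bond and H7-C7 is lost, as H7 passes from C7 to N8. C9-S1 breaks, parting the two-carbon unit from sulfur. C7-C9 rises to a double bond. The sulfur-nitrogen double bond of the left-hand side is drawn as a single bond on the right.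

A reaction energy is the difference between the separate, relaxed molecules of the two sides; both levels are run on one set of geometries, from B3LYP-D3(BJ)/def2-SVP; the energies are electronic, in the gas phase.

For this step the calculation gives a reaction energy of -3.9 kcal/mol at B3LYP-D3(BJ)/def2-SVP and of 0.6 kcal/mol at B3LYP-D3(BJ)/def2-TZVP: a shift of +4.5 kcal/mol; so the reaction energy changes sign with the level.

Over 95 counted steps of this class, the shift has its median at +3.6 kcal/mol; +2.5 kcal/mol to +4.8 kcal/mol holds eight of ten; this step, one of those counted, lies inside that span.

Given a further step of the class, the estimate of the reaction energy at B3LYP-D3(BJ)/def2-TZVP is the value at B3LYP-D3(BJ)/def2-SVP plus 3.6 kcal/mol, allowing 1.2 kcal/mol, as far as that span reaches from the median; the margin is on the shift between the two levels alone, not on how accurate either level is.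

Applied to this step, the rule turns -3.9 kcal/mol into -0.3 kcal/mol (plus 3.6 kcal/mol), against 0.6 kcal/mol at B3LYP-D3(BJ)/def2-TZVP, a gap of 0.9 kcal/mol, inside the margin; taken over unchanged, the value at B3LYP-D3(BJ)/def2-SVP would lie 4.5 kcal/mol from the one at B3LYP-D3(BJ)/def2-TZVP.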